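The question is how the step `CC[C:5](=[O:4])/[CH:3]=[C:1](/C)[O:2][CH:9]=O>>CC/[C:5]([O:4][CH:9]=O)=[CH:3]/[C:1](C)=[O:2]` runs from its reactant end to its product end: which bonds change, where the transition state lies and how high the barrier is.

In the reactant, C1 carries a methyl group and the oxygen O2, and O2 carries the formyl carbon C9. C1 is doubly bonded to C3, a CH that links it to C5. C5 carries an ethyl group and is doubly bonded to the carbonyl oxygen O4. O2 and O4 thus sit at the two ends of the chain C1, C3, C5. In the product, C9 sits on O4, C5 is doubly bonded to C3, and C1 is doubly bonded to O2. The ethyl group stays on C5 and the methyl group stays on C1, so these two groups are all that tells the two ends of the chain apart. The formyl group itself keeps its hydrogen and its doubly bonded oxygen in both structures.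

Comparing the two drawings gives the list of changes. O4-C9 forms and O2-C9 breaks. C5-C3 rises to a double bond and so does C1-O2. O4-C5 drops to a single bond and so does C3-C1.

The step drawn here, read from left to right, is a 1,5-shift of an acyl group between the two oxygens of an enol ester of a 1,3-dicarbonyl compound.

From the structures, one would expect the step to be nearly thermoneutral. The forecaster reasoned that the product should again be an enol ester plus a ketone, with the roles of the two carbonyl carbons swapped. It expected the only asymmetry to be the ethyl group in place of a methyl group. The forecaster concluded that such a near-degenerate rearrangement should have a central transition state.

The forecaster pictured the lone pair on O4 adding to the formyl carbon while the bond to O2 would be released. The forecaster reasoned that nucleophilic approach at an acyl carbon should run ahead of departure of the leaving oxygen, because the carbonyl oxygen of the formyl group could take up the developing negative charge. The forecaster concluded that O4-C9 would change before O2-C9. The forecaster expected no genuine intermediate; addition and loss should merge into a single passage, in one stage through one transition state. The forecaster pictured the conjugated chain holding the two oxygens close, so that O4 could reach C9 through a cyclic array of O4, C5, C3, C1, O2 and C9. The barrier was thought to lie clearly below that of a bimolecular ester exchange.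

Now to the path itself, taken from the reactant end. The level is B3LYP-D3(BJ)/def2-SVP in the gas phase and the energies are given in electronic energy, unless something else is named; a barrier is counted from the minimum at the reactant end of the path. By bond order is meant the Wiberg bond order in the IAO basis. The place to watch is C9, with O4 on one side of it and O2 on the other. What do these two bonds look like on the climb? 26% into the stretch of the path in which the bonds change, the electronic energy at B3LYP-D3(BJ)/def2-SVP in the gas phase stands at 6.0 kcal/mol above the minimum at the reactant end of the path; O4-C9 is 2.05 Å long (bond order 0.19), O2-C9 is 1.44 Å long (0.85). Where does the transition state lie? The transition state comes at 51% of the stretch of the path in which the bonds change. Back at C9, 51% into the stretch of the path in which the bonds change, the electronic energy at B3LYP-D3(BJ)/def2-SVP in the gas phase stands at 11.4 kcal/mol above the minimum at the reactant end of the path; O4-C9 is 1.68 Å long (bond order 0.53), O2-C9 is 1.68 Å long (0.54).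

The point at 51% of that stretch is not the path's end: its energy stands 10.8 kcal/mol above the minimum at the product end of the path. The step as a whole has a reaction energy in electronic energy between the minima at the two ends of the path at B3LYP-D3(BJ)/def2-SVP in the gas phase that comes to 0.6 kcal/mol.

How high is the climb over the whole path? The calculation arrives at a barrier in electronic energy above the minimum at the reactant end of the path at B3LYP-D3(BJ)/def2-SVP in the gas phase that comes to 11.4 kcal/mol, beside a barrier in electronic energy above the minimum at the reactant end of the path at ωB97M-V/def2-TZVP//B3LYP-D3(BJ)/def2-SVP in the gas phase that comes to 12.5 kcal/mol. On the height of the climb, the blind forecast of 22.0 kcal/mol for the barrier in electronic energy above the minimum at the reactant end of the path at B3LYP-D3(BJ)/def2-SVP in the gas phase came out 10.6 kcal/mol too high. As for the position of the saddle point, the blind forecast that the transition state would be central holds: judged by how far the bond changes have come, the transition state is central.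

Do the two bonds at C9 change together or one after the other? O4-C9 reaches half of its change at 50% of the stretch of the path in which the bonds change, and O2-C9 reaches half of its change at 52% of that stretch. At the transition state, O4-C9 and O2-C9 are about equally far along. Concerning the sequence, the blind forecast that O4-C9 would change before O2-C9 along the path stays open: the calculation does not settle it. The forecast that the path would run in one stage holds: the path runs in one stage.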